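Two bonds have to be made and two broken in `C[S:9](C)=O.N#Cc1ccc([C:7](=[O:4])[O:8][OH:6])cc1>>C[S:9](C)(=O)=[O:6].N#Cc1ccc([C:7]([OH:4])=[O:8])cc1`: S9-O6 and H6-O4 form, O6-H6 and O6-O8 break. The step drawn here, read from left to right, is an oxidation of a sulfoxide to a sulfone by a peracid. Take none of that arrow on trust; read the drawing atom by atom. In `C[S:9](C)=O`, S9 carries two methyl groups and one oxygen. In `N#Cc1ccc([C:7](=[O:4])[O:8][OH:6])cc1`, C7 is joined to the ring, to O4 and to O8; O8 is joined to O6, and O6 holds H6. The ring also carries the cyano group, which stands unchanged on both sides of the arrow. So O6 has to leave O8 for S9, and H6 has to leave O6 for O4. On the acid side, O8-C7 rises to a double bond and C7-O4 drops to a single bond. S9 ends up with two oxygens, O6 being the new one. What the drawing leaves open is the height of the climb and the order of these changes.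

Two conventions come in here. By bond order is meant the Wiberg bond order in the IAO basis. Further, barriers are counted from the complex of the two partners; unless something else is named they are given in electronic energy, in the gas phase, at B3LYP-D3(BJ)/def2-SVP.

Where does the transition state lie? The transition state lies at 36% of the stretch of the path in which the bonds change. Look there at O6 and at its three neighbours O8, S9 and H6. At 36% of the stretch of the path in which the bonds change the electronic energy at B3LYP-D3(BJ)/def2-SVP in the gas phase is 11.0 kcal/mol above the complex of the two partners, with S9-O6 at 2.14 Å (bond order 0.32), H6-O4 at 1.69 Å (0.13), O6-H6 at 1.00 Å (0.73), O6-O8 at 1.78 Å (0.53). How high is this saddle? The climb comes out as an 11.0 kcal/mol barrier in electronic energy above the complex of the two partners at B3LYP-D3(BJ)/def2-SVP in the gas phase. Beside it, the calculation has a 19.1 kcal/mol barrier in electronic energy above the complex of the two partners at ωB97M-V/def2-TZVP//B3LYP-D3(BJ)/def2-SVP in the gas phase.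

How far have the bond changes come there? Judged by how far the bond changes have come at the transition state, 22% on average (under 40% early, over 60% late), the transition state is early; the per cent of the stretch says where it lies on the way, which is another measure. Which has come further at the transition state, O6-O8 or S9-O6? At the transition state, O6-O8 is further along than S9-O6. Does S9-O6 stand further along than O6-H6 there too? S9-O6 is further along than O6-H6 at the transition state. Is that true of the whole path: do the bonds change together or one after the other? Along the path O6-O8 changes before S9-O6, and along the path O6-H6 lags behind S9-O6. At what point has O6-O8 gone through half of its change? O6-O8 reaches half of its change at 41% of the stretch of the path in which the bonds change. And S9-O6? S9-O6 reaches half of its change at 60% of that stretch. What of H6, does it move from O6 to O4 as one event? Along the path H6-O4 and O6-H6 change together. The path has a single stage.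

Now inspect H6 and O4, and check S9-O6 again. At 99% of the stretch of the path in which the bonds change the electronic energy at B3LYP-D3(BJ)/def2-SVP in the gas phase is 30.0 kcal/mol below the complex of the two partners, with S9-O6 at 1.63 Å (bond order 0.98), H6-O4 at 1.09 Å (0.64), O6-H6 at 1.53 Å (0.21), O6-O8 at 2.30 Å (0.03). At 99% of that stretch the path is not yet at its end: the energy there lies 38.7 kcal/mol above the minimum at the product end of the path. The calculation gives a -68.7 kcal/mol reaction energy in electronic energy between the minima at the two ends of the path at B3LYP-D3(BJ)/def2-SVP in the gas phase. A basis as small as def2-SVP describes oxidised sulfur poorly. B3LYP-D3(BJ)/def2-SVP puts this step's reaction energy too high: on the same geometries ωB97M-V/def2-TZVP gives -82.8 kcal/mol.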